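`O=[C:8]1[N:6]=N[C:7](O)=[C:1]1O`

C7-N6 has to be made and C8-N6 has to be broken in `O=[C:8]1[N:6]=N[C:7](O)=[C:1]1O>>O=[C:8]=[C:1](O)[C:7]1(O)N=[N:6]1`. By its class are meant the steps of two public data sets, computed anew, that share its pattern of bonds formed, broken and changed in order between the same elements.

The reactant is a five-membered ring of three carbons and two nitrogens. Going round it, C8 carries a carbonyl oxygen and is bonded to N6. N6 is double-bonded to the unlabelled ring nitrogen, and that nitrogen is bonded to C7. C7 carries a hydroxyl group and is double-bonded to C1, and C1 carries a hydroxyl group of its own and is bonded to C8. The two hydroxyl groups therefore stand on the two ends of one carbon-carbon double bond, an enediol unit, with the carbonyl carbon next to it. N6 bears no substituent, only its ring bonds. The molecule has no hydrogen on carbon or nitrogen: its two hydrogens are those of the hydroxyl groups.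

In this step N6 changes its carbon partner: C8-N6 breaks and C7-N6 forms. The carbon chain changes with it: C7-C1 drops to a single bond and C8-C1 rises to a double bond. At the saddle point the reacting atoms C1, C7, N6 and C8 form a ring of four atoms.

The five-membered ring is gone from the product. New in it are a three-membered diazirine ring, made up of C7 and the two nitrogens, which keep their double bond, and a ketene unit, in which C8 is double-bonded to both C1 and its oxygen. C7 now bears its hydroxyl group and the open chain, and no hydrogen has changed place.

Counted from the minimum at the reactant end of the path: electronic energies, gas phase, geometries from B3LYP-D3(BJ)/def2-SVP throughout. From M06-2X/def2-TZVP to ωB97M-V/def2-TZVP this step's barrier goes from 57.8 kcal/mol to 56.9 kcal/mol: by -0.9 kcal/mol. The class's own record, 181 steps computed alike: a median move of -1.5 kcal/mol, eight of ten from -2.2 kcal/mol to -0.9 kcal/mol: this step lies at the upper edge of that span. What to allow for on a next step of this class computed alike: 0.7 kcal/mol around the barrier at M06-2X/def2-TZVP with the class's median added, as in eight of ten or more of these steps. On this step itself 57.8 kcal/mol with the median added gives 56.3 kcal/mol, 0.6 kcal/mol from the 56.9 kcal/mol at ωB97M-V/def2-TZVP: within that allowance; taken as it is, the barrier at M06-2X/def2-TZVP misses that at ωB97M-V/def2-TZVP by 0.9 kcal/mol; this step is one of the 181 steps counted.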